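How high is the barrier for a ring carbon radical to close onto the alkene of its own side chain?

Written out with labels on the reacting atoms, the reaction is `n1(-c2[c:5]c(ncn2)N(C[CH:4]=[CH2:7])C(=O)NCC)nccc1>>n1cnc2[c:5]([C@H:4]([CH2:7])CN2C(=O)NCC)c1-n1cccn1`. In kind, the step is a closure of a five-membered ring by an aryl radical on an allyl group.

Which atoms are involved? C5 is the radical carbon of the pyrimidine ring. One of its ring neighbours bears the pyrazolyl group, and the other bears the urea nitrogen. That nitrogen also carries the allyl group, in which C4 is the inner alkene carbon and C7 the terminal methylene carbon.

Which bonds have to change? One bond forms, C4-C5, and C7-C4 turns into a single bond. The new ring in the product is five-membered. Its members are C5, C4, the allyl carbon bonded to nitrogen, the urea nitrogen and the pyrimidine carbon bearing that nitrogen. The unpaired electron of the product sits on C7.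

How far apart are C4 and C5 in the transition structure, and how long is the alkene bond there? The computed structure shows C4-C5 measuring 2.42 Å at the saddle, next to C7-C4 measuring 1.33 Å in the transition structure. Beside these stand C7-C4 measuring 1.32 Å at the start of the path and C7-C4 measuring 1.49 Å at the end of the path. The closed ring has C4-C5 at 1.52 Å at the end of the path.

What does the closure cost, and where does the step finish in energy? The origin of energies and geometries is OrbMol v2, which is a neural network potential. From here on, barriers count from the reactant-side minimum, in gas-phase free energy (low modes after Grimme, 298 K, 1 atm). For this closure the calculation yields a barrier of 2.3 kcal/mol. This step carries a reaction energy that comes to -36.4 kcal/mol from one end of the path to the other. A single starting conformer stands behind the barrier. The potential imitates ωB97M-V with def2-TZVPD.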